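In `C[Se@:4](=[O:5])[CH2:1]/[CH:6]=[CH:2]/c1cccc(C#N)c1>>C[Se:4][O:5][C@H:2](c1cccc(C#N)c1)[CH:6]=[CH2:1]`, Se4 carries a methyl group and O5, and its remaining bond goes to the methylene carbon C1. C1 is joined to C6, and a double bond joins C6 to C2, which carries a benzene ring with a cyano group in the meta position. The step drawn here, read from left to right, is a [2,3]-sigmatropic rearrangement of an allylic sulfoxide or selenoxide (the Mislow-Evans type).

What must change? C2-O5 forms and C1-Se4 breaks. C6-C1 rises to a double bond, and C2-C6 and Se4-O5 drop to single bonds. The transition state has a ring of five atoms.

What could be said from these structures alone? The forecaster reasoned that the cyclic path would carry no real charge separation. The forecaster argued that selenium with its long weak bonds would make the shift especially easy. From this one would expect a low barrier. For the energy of the step, the forecaster expected the weak selenium-oxygen double bond and the strong new carbon-oxygen bond to pull the step clearly downhill. It expected the lost conjugation between the ring and the double bond to pay back part of that.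

How high is the saddle point, then, and counted how?
Here the level is ωB97M-V/def2-TZVP//B3LYP-D3(BJ)/def2-SVP in the gas phase, energies are told in electronic energy and a barrier is measured from the reactant at its lowest located minimum, save where something else is named. The calculation arrives at a barrier that comes to 16.2 kcal/mol in electronic energy above the reactant at its lowest located minimum at ωB97M-V/def2-TZVP//B3LYP-D3(BJ)/def2-SVP in the gas phase. The blind forecast of 11.0 kcal/mol for the barrier in electronic energy above the reactant at its lowest located minimum at ωB97M-V/def2-TZVP//B3LYP-D3(BJ)/def2-SVP in the gas phase lies 5.2 kcal/mol under the calculated value.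

Is that one figure enough? Once vibrations are admitted, zero-point energy brings a barrier that comes to 15.6 kcal/mol in electronic energy with zero-point energy above the reactant at its lowest located minimum at ωB97M-V/def2-TZVP//B3LYP-D3(BJ)/def2-SVP in the gas phase. Free energy then delivers a barrier that comes to 15.8 kcal/mol in free energy (harmonic, 1 atm) above the reactant at its lowest located minimum at ωB97M-V/def2-TZVP//B3LYP-D3(BJ)/def2-SVP in the gas phase.

What of the soft vibrations? The treatment of low modes after Grimme places the entropy of each vibration between that of a harmonic oscillator and that of a free rotor, closer to the rotor the softer the vibration, while zero-point energy and enthalpy stay harmonic. With that treatment and the other standard state, the calculation has a barrier that comes to 15.8 kcal/mol in free energy (low modes after Grimme, 1 M) above the reactant at its lowest located minimum at ωB97M-V/def2-TZVP//B3LYP-D3(BJ)/def2-SVP in the gas phase.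

How much depends on the method, with the structures held fixed? One set of structures, the saddle point and the minima on both sides as optimised at B3LYP-D3(BJ)/def2-SVP, gives a barrier in electronic energy above the reactant at its lowest located minimum in the gas phase of 8.2 kcal/mol at B3LYP-D3(BJ)/def2-SVP, 13.8 kcal/mol at M06-2X/6-31G(d), 11.6 kcal/mol at PBE0-D3(BJ)/def2-SVP, 14.0 kcal/mol at PBE0-D3(BJ)/def2-TZVP and 16.2 kcal/mol at ωB97M-V/def2-TZVP.

And a continuum around the molecule? At B3LYP-D3(BJ)/def2-SVP, in electronic energy, the SMD (solvation model based on density) continuum model of toluene in place of the gas phase raises the barrier, counted from the reactant at its lowest located minimum, by 1.8 kcal/mol. Turning to the other solvent, at B3LYP-D3(BJ)/def2-SVP, in electronic energy, the SMD (solvation model based on density) continuum model of acetonitrile in place of the gas phase raises the barrier, counted from the reactant at its lowest located minimum, by 3.2 kcal/mol.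

Where does the step lead? The path ends with a -12.4 kcal/mol reaction energy in electronic energy between the minima at the two ends of the path at ωB97M-V/def2-TZVP//B3LYP-D3(BJ)/def2-SVP in the gas phase. The blind forecast of -9.0 kcal/mol for the reaction energy in electronic energy between the reactant and the product, each at its lowest located minimum at ωB97M-V/def2-TZVP//B3LYP-D3(BJ)/def2-SVP in the gas phase lies 3.4 kcal/mol over the calculated value.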